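`CC(C)/[CH:5]=[S+:3]/[O-:6].FC(F)(F)[C:1]#[CH:8]>>CC(C)[C@H:5]1[S:3][O:6][C:1](C(F)(F)F)=[CH:8]1`

`COc1ccc(/[CH:5]=[S+:3]/[O-:6])cc1.FC(F)(F)[C:1]#[CH:8]>>COc1ccc([C@@H:5]2[S:3][O:6][C:1](C(F)(F)F)=[CH:8]2)cc1`

Read from left to right, both reactions drawn here are of one class: each is a 1,3-dipolar cycloaddition of a sulfine (a thiocarbonyl oxide) to an alkyne.

The single change between the two structures is the group on C5: the isopropyl member has an isopropyl group there, joined through its central carbon, and the 4-methoxyphenyl member has a benzene ring joined directly to C5, with a methoxy group at the ring position opposite that link. In each member the sulfine has C5, bearing that group and one hydrogen, double-bonded to S3, and S3 carries O6; the drawing puts a formal positive charge on S3 and a formal negative charge on O6. The partner is the same alkyne in both reactions, with a hydrogen on C8 and a trifluoromethyl group on C1 at the two ends of the triple bond C8-C1. Two bonds form: C5-C8 and O6-C1. C5-S3 drops to a single bond, and C8-C1 drops to a double bond. No atom leaves, and no two atoms joined in the starting molecules come apart. The changed group stands on C5, an atom that gains a bond. The products are neutral five-membered rings of C5, S3, O6, C1 and C8, and C5 is drawn in them as a stereocentre.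

All barriers here are electronic energies in the gas phase; the two barriers have the same kind of zero: the separated molecules; both levels use one set of geometries, optimised at B3LYP-D3(BJ)/def2-SVP; no lower barrier is named where the two lie within 1.0 kcal/mol.

The isopropyl member comes to a barrier of 19.3 kcal/mol at M06-2X/def2-TZVP, the 4-methoxyphenyl member to one of 17.3 kcal/mol; the gap is 2.0 kcal/mol, and the lower barrier is the 4-methoxyphenyl member's.

At ωB97M-V/def2-TZVP, the isopropyl member has a barrier of 19.2 kcal/mol and the 4-methoxyphenyl member one of 16.6 kcal/mol; the 4-methoxyphenyl member's is the lower by 2.6 kcal/mol.

With the change of level the isopropyl member's barrier moves by -0.1 kcal/mol and the 4-methoxyphenyl member's by -0.7 kcal/mol; the 4-methoxyphenyl member's barrier less the isopropyl member's makes a gap of -2.0 kcal/mol before the change and of -2.6 kcal/mol after, a move of 0.6 kcal/mol.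

With 566 pairs of 461 reactions of this class counted, by size, the median move is 0.6 kcal/mol for a barrier and 0.2 kcal/mol for a gap, and eight gaps of ten move by 0.5 kcal/mol or less; among the 259 pairs with a called gap at M06-2X/def2-TZVP the order is the same at ωB97M-V/def2-TZVP for 251, the other way round for none and too close to call for 8; this pair is among those counted.

As for a further pair of this class, the gap at ωB97M-V/def2-TZVP is estimated as the gap at M06-2X/def2-TZVP, plus or minus 0.5 kcal/mol in eight cases of ten; a single barrier is another matter: its median move, 0.6 kcal/mol, is at least twice the gap's, 0.2 kcal/mol; what is counted is what the change of level does to a pair's gap, not the error of either level.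

For this pair the gap's move is 0.6 kcal/mol: beyond the 0.5 kcal/mol that covers eight cases of ten; the 4-methoxyphenyl member has the lower barrier at M06-2X/def2-TZVP and at ωB97M-V/def2-TZVP alike: the order holds.

How often such an estimate holds was counted on some computed cases of the class; for further cases it may hold less often.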